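Looking at `C/[N+:6]([CH2-:4])=[CH:7]\C#N.CC(=O)N[CH:9]=[CH2:2]>>CC(=O)N[C@H:9]1[C@@H:7](C#N)[N:6](C)[CH2:4][CH2:2]1`, are C7-C9 and C4-C2 the bonds that have to be made, and does anything have to be broken?

As drawn, from left to right, this step is a 1,3-dipolar cycloaddition of an azomethine ylide to an alkene.

Yes, C7-C9 and C4-C2 are the two new bonds, and nothing has to be broken outright: C9-C2 and N6-C7 each drop to a single bond. Take the left side one molecule at a time. The ylide is a chain of three atoms, C4, N6 and C7. N6 stands in the middle, bears a methyl group and the formal positive charge, and is drawn double-bonded to C7. C4 is a methylene end with the formal negative charge, and C7 carries one hydrogen and a cyano group. In the alkene partner, C2 is a methylene end, while C9 carries one hydrogen and the nitrogen of an acetamido group. On the right stands one neutral molecule with a five-membered ring of N6, C7, C9, C2 and C4. In that ring, N6 is an uncharged amine nitrogen with its methyl group, C4 and C2 are methylene groups, C7 bears the cyano group and C9 the acetamido group. C7 and C9 are each drawn with a defined configuration.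

The comparison is of electronic energies in the gas phase; each reaction energy is taken between the separate, relaxed molecules of the two sides; the geometries come from B3LYP-D3(BJ)/def2-SVP and stay the same at both levels.

This step's reaction energy reads -55.3 kcal/mol at B3LYP-D3(BJ)/def2-SVP and -49.5 kcal/mol at B3LYP-D3(BJ)/def2-TZVP: the reaction energy shifts by +5.8 kcal/mol.

Among the 449 steps counted for this class, the median shift is +6.7 kcal/mol, with eight of ten between +5.9 kcal/mol and +8.0 kcal/mol; this step is among those counted and lies under that span.

As to a further step of the class, the estimate of the reaction energy at B3LYP-D3(BJ)/def2-TZVP is the value at B3LYP-D3(BJ)/def2-SVP plus 6.7 kcal/mol, allowing 1.3 kcal/mol, as far as that span reaches from the median; such a margin covers the move from one level to the other and says nothing of the error left at the second.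

Applied to this step, the rule turns -55.3 kcal/mol into -48.6 kcal/mol (plus 6.7 kcal/mol), where B3LYP-D3(BJ)/def2-TZVP gives -49.5 kcal/mol; the two values lie 0.9 kcal/mol apart, inside the margin; since the margin is the span's longer side, a step beyond the end nearer the median can still lie inside it. With the geometries unchanged, a better level, ωB97M-V/def2-TZVP, gives this step a reaction energy of -63.8 kcal/mol.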